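`O=C(/C=C\Nc1ccc(S(=O)(=O)Nc2nc3ccccc3[n:9][cH:5]2)cc1)c1cc2ccccc2oc1=O.[CH3:1]`

C5 carries one hydrogen and sits in a ring between N9 and the ring carbon that bears the sulfonamide nitrogen, and that ring is fused to a benzene ring: `O=C(/C=C\Nc1ccc(S(=O)(=O)Nc2nc3ccccc3[n:9][cH:5]2)cc1)c1cc2ccccc2oc1=O.[CH3:1]>>O=C(/C=C\Nc1ccc(S(=O)(=O)N[C]2N=c3ccccc3=[N:9][C@@H:5]2[CH3:1])cc1)c1cc2ccccc2oc1=O`. The sulfonyl group joins that nitrogen to a second benzene ring, and the coumarin sits at the far end of the molecule. C1 is the carbon of the methyl radical, with only its three hydrogens on it. The step is an attack of a small carbon radical at a ring carbon of a six-membered aromatic ring. One new bond forms, C5-C1, and C5-N9 drops to a single bond.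

The forecaster reasoned that a ring holding two nitrogens should take up a radical more readily than a simple arene. It reasoned that the unpaired electron would spread over the ring system in the adduct. The forecaster thought some electronic cost should remain for disturbing the ring. The forecaster reasoned that joining two separate species should add an entropy cost on top of that. The forecaster expected a step that gives off energy to have an early transition state with a long forming bond.

Now the saddle point. The transition state shows C5-C1 at 2.23 Å at the saddle point and C5-N9 at 1.32 Å at the transition state. The forecast of 2.29 Å for C5-C1 proved 0.06 Å too long. The two sides of the step show a C5-N9 length of 1.29 Å at the start of the path and C5-N9 at 1.44 Å in the path's last minimum. The new bond in the product shows a C5-C1 separation of 1.54 Å in the path's last minimum.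

How high is the climb? For the answer, barriers start from the isolated molecules, in gas-phase free energy (Grimme's treatment of low modes, at 298 K and 1 atm). OrbMol v2 (a neural network potential) supplied both energies and geometries. The step faces a 15.5 kcal/mol barrier. The blind forecast of 13.5 kcal/mol for the barrier proved 2.0 kcal/mol too low. On the product side stands a reaction energy of -12.1 kcal/mol, between the separate, relaxed molecules of both sides. The path started from one initial conformer. The potential was trained to match ωB97M-V with def2-TZVPD. One shift fitted to DFT on like steps raised the energy of the separated reactants by four tenths of a kcal/mol.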